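`Br[C:6]([CH:8]=[CH2:1])=[CH2:7].CNC(=O)[CH:5]=[CH2:4]`

Student: If a paper quotes one barrier for this cycloaddition, how far does that number depend on the level it was obtained at?

Tutor: Begin with the bonds. Two new bonds have to be made: C1-C5 forms and C7-C4 forms. Nothing breaks outright. In the diene `Br[C:6]([CH:8]=[CH2:1])=[CH2:7]`, C1-C8 drops to a single bond and C6-C7 drops to a single bond, while C8-C6 rises to a double bond. In the alkene partner `CNC(=O)[CH:5]=[CH2:4]`, C5-C4 drops to a single bond. The product `CNC(=O)[C@@H:5]1[CH2:1][CH:8]=[C:6](Br)[CH2:7][CH2:4]1` is a cyclohexene that carries bromine on C6 and the amide group on C5. At the saddle point the reacting atoms form a ring of six atoms, with the diene s-cis and the approach endo.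

The saddle point and the minima on both sides were optimised at B3LYP-D3(BJ)/def2-SVP; every other level is a single point on those structures. A word on conventions: what follows is electronic energy at B3LYP-D3(BJ)/def2-SVP in the gas phase wherever nothing else is named, with each barrier counted from the separated molecules.

How high is the climb at the geometry's own level? The calculation finds a barrier of 10.9 kcal/mol in electronic energy above the separated molecules at B3LYP-D3(BJ)/def2-SVP in the gas phase. On the product side stands a reaction energy in electronic energy between the separate, relaxed molecules of the two sides at B3LYP-D3(BJ)/def2-SVP in the gas phase that comes to -48.2 kcal/mol.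

Now keep the name of the method and exchange the basis set. One such single point yields a barrier of 10.6 kcal/mol in electronic energy above the separated molecules at B3LYP-D3(BJ)/6-31G(d)//B3LYP-D3(BJ)/def2-SVP in the gas phase. As for the shift, in electronic energy in the gas phase, the change from B3LYP-D3(BJ)/def2-SVP to B3LYP-D3(BJ)/6-31G(d)//B3LYP-D3(BJ)/def2-SVP moves the barrier, counted from the separated molecules, by 0.4 kcal/mol, which counts as about the same. The next basis set in line leads to a barrier of 15.0 kcal/mol in electronic energy above the separated molecules at B3LYP-D3(BJ)/def2-TZVP//B3LYP-D3(BJ)/def2-SVP in the gas phase. Here, in electronic energy in the gas phase, the change from B3LYP-D3(BJ)/def2-SVP to B3LYP-D3(BJ)/def2-TZVP//B3LYP-D3(BJ)/def2-SVP raises the barrier, counted from the separated molecules, by 4.0 kcal/mol.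

What do the other methods say on the same structures? The next one comes in two versions, and one of them has a barrier of 13.5 kcal/mol in electronic energy above the separated molecules at M06-2X/6-31G(d)//B3LYP-D3(BJ)/def2-SVP in the gas phase. Against the starting level, in electronic energy in the gas phase, the change from B3LYP-D3(BJ)/def2-SVP to M06-2X/6-31G(d)//B3LYP-D3(BJ)/def2-SVP raises the barrier, counted from the separated molecules, by 2.6 kcal/mol. Its other version returns a barrier of 17.0 kcal/mol in electronic energy above the separated molecules at M06-2X/def2-TZVP//B3LYP-D3(BJ)/def2-SVP in the gas phase. For that one, in electronic energy in the gas phase, the change from B3LYP-D3(BJ)/def2-SVP to M06-2X/def2-TZVP//B3LYP-D3(BJ)/def2-SVP raises the barrier, counted from the separated molecules, by 6.1 kcal/mol.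

One level remains, and it assigns this step a barrier of 15.0 kcal/mol in electronic energy above the separated molecules at ωB97X-D/def2-SVP//B3LYP-D3(BJ)/def2-SVP in the gas phase. In electronic energy in the gas phase, the change from B3LYP-D3(BJ)/def2-SVP to ωB97X-D/def2-SVP//B3LYP-D3(BJ)/def2-SVP raises the barrier, counted from the separated molecules, by 4.0 kcal/mol.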